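`CC(=O)[N-:9][N+:3](C)=[CH2:8].C[Se][CH:1]=[CH2:6]`

Two bonds have to be made in this case, C8-C1 and N9-C6, and none has to be broken outright. The two partners are `CC(=O)[N-:9][N+:3](C)=[CH2:8]`, in which the methylene carbon C8 is drawn doubly bonded to the positively charged N3 and the negatively charged N9 carries an acetyl group, and `C[Se][CH:1]=[CH2:6]`, in which the methylselanyl group stands on C1 and C6 is the unsubstituted methylene end. In the product, `C[Se][C@H:1]1[CH2:8][N:3](C)[N:9](C(C)=O)[CH2:6]1`, the atoms C1, C8, N3, N9 and C6 make up a saturated five-membered ring. As drawn, C8-N3 drops to a single bond, and C1-C6 drops to a single bond as well. The formal charges on N3 and N9 are gone in the product, and C1 has become a stereocentre that still bears the selenium substituent. The transition state located for this pairing of ends has the exo shape.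

Three questions are left open by the drawn structures. Where on the path does the transition state lie? How do the two new bonds stand relative to each other when it is reached? How high is the climb? Each can be taken up while following the path from the reactant end to the product end.

Two conventions are needed for this. As to energies, barriers are counted from the complex of the two partners; unless something else is named they are given in electronic energy, in the gas phase, at B3LYP-D3(BJ)/def2-SVP. As to electronic descriptors, the charges are IAO charges and the bond orders are of Wiberg's kind, in the IAO basis.

What there is to look at on the reactant side is the pair of contacts between the ends of the two partners, carbon to carbon and nitrogen to carbon. In the calculation, 24% into the stretch of the path in which the bonds change, the electronic energy at B3LYP-D3(BJ)/def2-SVP in the gas phase stands at 9.2 kcal/mol above the complex of the two partners; C8-C1 is 2.59 Å long (bond order 0.12), N9-C6 is 2.43 Å long (0.13).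

The next matter is the location of the saddle point. On the computed path, the transition state comes at 47% of the stretch of the path in which the bonds change. By the criterion of bond change, judged by how far the bond changes have come, the transition state is early. On the relation of the two new bonds there, C8-C1 and N9-C6 are about equally far along at the transition state. The progress of each bond can also be stated separately: C8-C1 reaches half of its change at 56% of the stretch of the path in which the bonds change, and N9-C6 reaches half of its change at 60% of that stretch. As for the overall form of the profile, the path has a single stage.

What remains to be inspected is the product end, where the ring atoms are already in bonding contact and the question is what lengths and bond orders the two new ring bonds have reached. There, 97% into the stretch of the path in which the bonds change, the electronic energy at B3LYP-D3(BJ)/def2-SVP in the gas phase stands at 22.7 kcal/mol below the complex of the two partners; C8-C1 is 1.60 Å long (bond order 0.95), N9-C6 is 1.67 Å long (0.87).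

The height of the climb is the last question. The path's own level yields a barrier in electronic energy above the complex of the two partners at B3LYP-D3(BJ)/def2-SVP in the gas phase that comes to 13.0 kcal/mol. A single-point evaluation on the same geometries returns a barrier in electronic energy above the complex of the two partners at ωB97M-V/def2-TZVP//B3LYP-D3(BJ)/def2-SVP in the gas phase that comes to 16.4 kcal/mol.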